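The forecaster could see the structures on both sides and the bonds that change. It could see no number from any calculation. The reaction it had to judge is `O=[c:2]1[o:4][n:7][c:5](-[c:9]2ccc(-c3cccc(F)c3)cc2)[o:3]1>>O=[C:2]=[O:4].Fc1cccc(-c2cc[c:9]([N:7]=[C:5]=[O:3])cc2)c1`.

What do the structures themselves show? The left side is a five-membered ring with a carbonyl oxygen on one of its carbons. Going round that ring one meets C2, O4, N7, C5 and O3, and C2 carries the oxygen outside the ring. C5 bears a biphenyl group through C9, and the outer ring of that group carries a fluorine. On the right, C2 and O4 leave as carbon dioxide, `O=[C:2]=[O:4]`. The rest of the molecule is `[O:3]=[C:5]=[N:7][c:9]1ccc(-c2cccc(F)c2)cc1`, where N7 stands between C9 and C5. Three bonds break: C9-C5, N7-O4 and C2-O3. One forms: C9-N7. C5-O3 rises to a double bond. O4-C2 rises to a double bond as well. The step drawn here, read from left to right, is a loss of carbon dioxide from a dioxazolone to an isocyanate (the Lossen type).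

What could be reasoned from this alone? The forecaster reasoned that the formation of carbon dioxide would lead the process. It expected C2-O3 to be substantially broken at the saddle point. It judged that the aryl migration would lag. It expected C9-C5 to be only modestly elongated there. The forecaster concluded that the transition state would be central overall. The forecaster reasoned that the leaving carbon dioxide would assist bond cleavage. It guessed a figure for the barrier on that reasoning.

How does the bond to the aryl carbon look at the saddle point? The path carries it from C9-C5 measuring 1.46 Å at the reactant end of the path to C9-C5 measuring 1.53 Å at the transition state. The forecast of 1.60 Å for C9-C5 is 0.07 Å longer than the calculated value and counts as a hit.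

And the ring bond on the carbon dioxide side? Here the calculation has C2-O3 measuring 1.38 Å at the reactant end of the path and then C2-O3 measuring 2.07 Å at the transition state. The forecast of 1.95 Å for C2-O3 is 0.12 Å shorter than the calculated value and counts as a hit.

What of the two remaining bonds? Between nitrogen and oxygen the path runs from N7-O4 measuring 1.41 Å at the reactant end of the path to N7-O4 measuring 1.94 Å at the transition state. The new bond comes next, with C9-N7 measuring 2.14 Å and then C9-N7 measuring 1.39 Å at the product end of the path.

How far has each bond come at the saddle point? Lengths alone leave that open, and a second measure is needed. In what now comes, the charges are IAO charges and the bond orders are of Wiberg's kind, in the IAO basis, at B3LYP-D3(BJ)/def2-SVP. The bond order of C2-O3 at the transition state, 0.23, is smaller than that of N7-O4, 0.35. The bond order of N7-O4 at the transition state, 0.35, is smaller than that of C9-C5, 0.85. The new bond stands at a C9-N7 bond order of 0.18 at the transition state. The bonds on their way to double bonds have a C5-O3 bond order of 1.48 and an O4-C2 bond order of 1.66. C2-O3 stands at 77% of its change in bond order, and N7-O4 stands at 65% of its change in bond order. C9-C5 stands at 21% of its change in bond order, and C9-N7 stands at 16% of its change in bond order. The four forming and breaking bonds have made 45% of their change in bond order on average. The blind forecast that the transition state would be central holds: the transition state is central. Along the path the bonds change in one stage.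

What do the ring oxygens carry meanwhile? One of them appears as O3 with a charge of -0.30 e at the reactant end of the path and O3 with a charge of -0.46 e at the transition state. The other appears as O4 with a charge of -0.21 e at the reactant end of the path and O4 with a charge of -0.31 e at the transition state.

Where does the path end, and how high is the pass on the way? Barriers are counted from the reactant at its lowest located minimum; unless something else is named they are given in electronic energy, in the gas phase, at ωB97M-V/def2-TZVP//B3LYP-D3(BJ)/def2-SVP. The step as a whole comes with a reaction energy in electronic energy between the separate, relaxed molecules of the two sides at ωB97M-V/def2-TZVP//B3LYP-D3(BJ)/def2-SVP in the gas phase that comes to -37.8 kcal/mol. The pass itself stands at a 45.1 kcal/mol barrier in electronic energy above the reactant at its lowest located minimum at ωB97M-V/def2-TZVP//B3LYP-D3(BJ)/def2-SVP in the gas phase. The blind forecast of 31.0 kcal/mol for the barrier in electronic energy above the reactant at its lowest located minimum at ωB97M-V/def2-TZVP//B3LYP-D3(BJ)/def2-SVP in the gas phase lies 14.1 kcal/mol under the calculated value.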